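Two bonds have to be made and two broken in `CC(C)[Se:5]C.CC(C)[C:9](=[O:4])[O:1][OH:8]>>CC(C)[Se@@:5](C)=[O:8].CC(C)[C:9]([OH:4])=[O:1]`: Se5-O8 and H8-O4 form, while O8-H8 and O8-O1 break. The step drawn here, read from left to right, is an oxidation of a selenide to the selenoxide by a peracid. Partner A is `C[Se:5]C(C)C`, which bears Se5, and partner B is `CC(C)[C:9](=[O:4])[O:1][OH:8]`, which bears O1, O4, H8, O8 and C9. Se5 carries a methyl group and an isopropyl group. O8 is the terminal oxygen of the oxygen-oxygen unit, bonded to O1 and to H8, and O1 is bonded to C9, which also bears the carbonyl oxygen O4 and an isopropyl group. H8 has to pass from O8 to O4. At C9 the drawing changes as well: C9-O4 drops to a single bond and O1-C9 rises to a double bond.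

For the discussion of the bonds and atoms, the charges are IAO charges and the bond orders are of Wiberg's kind, in the IAO basis, at B3LYP-D3(BJ)/def2-SVP. Several matters are open. How far has each of the four bonds come at the saddle point? Does H8 move with the heavy atoms? Which partner gives electrons, and what does each partner pay in deformation?

The bond to selenium comes first in this account. The optimised saddle point has Se5-O8 at 2.38 Å at the transition state, against Se5-O8 at 1.68 Å at the product end of the path. The oxygen-oxygen link shows O8-O1 at 1.43 Å at the reactant end of the path and then O8-O1 at 1.74 Å at the transition state. H8 is the next atom to ask about. O8-H8 at the transition state, 0.99 Å, is shorter than H8-O4, 1.76 Å. The path opens with O8-H8 at 0.99 Å at the reactant end of the path and closes with H8-O4 at 1.03 Å at the product end of the path.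

What moves at the saddle point, which has a single imaginary frequency of 271i cm-1? Of the stretching of the four forming and breaking bonds in the imaginary mode, Se5-O8 makes up 49%, and of the stretching of the four forming and breaking bonds in the imaginary mode, O8-O1 makes up 49%.

How far has each bond come in bond order? Se5-O8 has covered 28% of the way to its product bond order at the transition state, and O8-O1 has covered 38% of the way to its product bond order. For the hydrogen, H8-O4 has covered 15% of the way to its product bond order, and O8-H8 has covered -1% of the way to its product bond order. What of the pair at C9? The saddle point has O1-C9 with a bond order of 1.28 and C9-O4 with a bond order of 1.62. As for the sequence, along the path O8-H8 lags behind O8-O1, and along the path Se5-O8 changes before O8-H8. Along the path H8-O4 and O8-H8 change together. The path runs in one stage. On average the four forming and breaking bonds stand at 20% of their change in bond order at the transition state, and this is an early transition state.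

Which partner gives electrons? Partner A has given up 0.34 e of charge at the transition state, and partner B has taken up 0.34 e of charge at the transition state. At selenium, the comparison sets 0.14 e on Se5 at the reactant end of the path beside 0.36 e on Se5 at the transition state. The frontier orbitals offer a second view of the same question: the gap from the HOMO of partner A to the LUMO of partner B at B3LYP-D3(BJ)/def2-SVP, 5.3 eV, is smaller than the gap from the HOMO of partner B to the LUMO of partner A at B3LYP-D3(BJ)/def2-SVP, 8.2 eV.

Energies come next, and unless the sentence names something else, read every energy as electronic energy at B3LYP-D3(BJ)/def2-TZVP on geometries from B3LYP-D3(BJ)/def2-SVP in the gas phase and every barrier as measured from the complex of the two partners. What does it cost to bend each partner into shape? The electronic distortion energy of partner B at B3LYP-D3(BJ)/def2-SVP in the gas phase, 17.2 kcal/mol, is larger than that of partner A, 1.1 kcal/mol. Opposite this cost stands an electronic interaction energy of -18.6 kcal/mol between the two distorted partners at the transition state at B3LYP-D3(BJ)/def2-SVP in the gas phase.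

How high is the barrier? With the saddle point and the minima on both sides kept as optimised at B3LYP-D3(BJ)/def2-SVP, the barrier in electronic energy above the complex of the two partners in the gas phase comes to 10.0 kcal/mol at B3LYP-D3(BJ)/def2-SVP, 8.0 kcal/mol at B3LYP/6-31G(d), 20.0 kcal/mol at M06-2X/6-31G(d), 19.7 kcal/mol at M06-2X/def2-TZVP and 8.0 kcal/mol at B3LYP-D3(BJ)/def2-TZVP.

Where does the step end? The calculation gives a -42.0 kcal/mol reaction energy between the minima at the two ends of the path, in electronic energy at B3LYP-D3(BJ)/def2-TZVP//B3LYP-D3(BJ)/def2-SVP in the gas phase. M06-2X/def2-TZVP puts the barriers of this class too high, and here B3LYP-D3(BJ)/def2-SVP happens to be the better guide: in the gas phase it gives this step an electronic barrier of 10.0 kcal/mol above the complex of the two partners.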